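A student asks: for the step `C[Se@:7](=[O:1])[C:9](C)(CCC(F)F)[CH3:2]>>C[Se:7][OH:1].C[C:9](CCC(F)F)=[CH2:2]`, how high is the barrier, and how far does that number differ from one level of theory to the next?

Let us begin with the bonds. H2-O1 forms, H2-C2 breaks and C9-Se7 breaks, C2-C9 rises to a double bond, and Se7-O1 drops to a single bond. Now look at what carries them. Se7 holds a methyl group, O1 and C9. C9 holds C2, a second methyl group and the chain that ends in the difluoromethyl group, and H2 is one of the hydrogens on C2. Read across the arrow, O1 picks up H2 from C2 and C9 parts from Se7. The selenium side ends as `C[Se]O` and the carbon side as `C=C(C)CCC(F)F`. As drawn, from left to right, this step is a selenoxide syn elimination.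

The saddle point and the minima on both sides were optimised at B3LYP-D3(BJ)/def2-SVP, and every other level here is a single point on those geometries. That leaves two open questions. What barrier does each level give? And how far does each one stand from the geometry's own level?

Energies are given in electronic energy at B3LYP-D3(BJ)/def2-SVP in the gas phase and a barrier is counted from the reactant at its lowest located minimum, unless something else is named. For this step, the calculation gives a 17.9 kcal/mol barrier at B3LYP-D3(BJ)/def2-SVP in the gas phase, in electronic energy, above the reactant at its lowest located minimum. Let us take the other levels one functional after another. The first single point gives an 18.4 kcal/mol barrier at B3LYP/6-31G(d)//B3LYP-D3(BJ)/def2-SVP in the gas phase, in electronic energy, above the reactant at its lowest located minimum. Another basis set brings a 16.5 kcal/mol barrier at B3LYP/def2-SVP//B3LYP-D3(BJ)/def2-SVP in the gas phase, in electronic energy, above the reactant at its lowest located minimum. With the next functional we meet a 23.6 kcal/mol barrier at M06-2X/def2-TZVP//B3LYP-D3(BJ)/def2-SVP in the gas phase, in electronic energy, above the reactant at its lowest located minimum. The level after it has a 24.4 kcal/mol barrier at ωB97M-V/def2-TZVP//B3LYP-D3(BJ)/def2-SVP in the gas phase, in electronic energy, above the reactant at its lowest located minimum. The list of barriers closes with a 22.6 kcal/mol barrier at ωB97X-D/def2-SVP//B3LYP-D3(BJ)/def2-SVP in the gas phase, in electronic energy, above the reactant at its lowest located minimum.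

Now the two sides of the arrow, taken as separate molecules. The geometry's own level has a 3.3 kcal/mol reaction energy at B3LYP-D3(BJ)/def2-SVP in the gas phase, in electronic energy, between the separate, relaxed molecules of the two sides. In the same order as before, the first two single points give a -4.2 kcal/mol reaction energy at B3LYP/6-31G(d)//B3LYP-D3(BJ)/def2-SVP in the gas phase, in electronic energy, between the separate, relaxed molecules of the two sides and a -6.5 kcal/mol reaction energy at B3LYP/def2-SVP//B3LYP-D3(BJ)/def2-SVP in the gas phase, in electronic energy, between the separate, relaxed molecules of the two sides. Next comes a -0.1 kcal/mol reaction energy at M06-2X/def2-TZVP//B3LYP-D3(BJ)/def2-SVP in the gas phase, in electronic energy, between the separate, relaxed molecules of the two sides. The remaining two levels give a 0.8 kcal/mol reaction energy at ωB97M-V/def2-TZVP//B3LYP-D3(BJ)/def2-SVP in the gas phase, in electronic energy, between the separate, relaxed molecules of the two sides and a 1.8 kcal/mol reaction energy at ωB97X-D/def2-SVP//B3LYP-D3(BJ)/def2-SVP in the gas phase, in electronic energy, between the separate, relaxed molecules of the two sides.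

That brings us back to your second question, the distance of each barrier from the geometry's own level. For the first single point, set against B3LYP-D3(BJ)/def2-SVP, B3LYP/6-31G(d)//B3LYP-D3(BJ)/def2-SVP moves the barrier, counted from the reactant at its lowest located minimum, by 0.5 kcal/mol: the two values count as about the same; both barriers are in electronic energy in the gas phase. Then there is the dispersion term: at B3LYP-D3(BJ)/def2-SVP, in electronic energy, the D3(BJ) dispersion term raises the barrier, counted from the reactant at its lowest located minimum, by 1.4 kcal/mol. With the next functional, set against B3LYP-D3(BJ)/def2-SVP, M06-2X/def2-TZVP//B3LYP-D3(BJ)/def2-SVP raises the barrier, counted from the reactant at its lowest located minimum, by 5.7 kcal/mol; both barriers are in electronic energy in the gas phase. For the level after it, set against B3LYP-D3(BJ)/def2-SVP, ωB97M-V/def2-TZVP//B3LYP-D3(BJ)/def2-SVP raises the barrier, counted from the reactant at its lowest located minimum, by 6.5 kcal/mol; both barriers are in electronic energy in the gas phase. And for the remaining level, set against B3LYP-D3(BJ)/def2-SVP, ωB97X-D/def2-SVP//B3LYP-D3(BJ)/def2-SVP raises the barrier, counted from the reactant at its lowest located minimum, by 4.7 kcal/mol; both barriers are in electronic energy in the gas phase.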